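`[BH3-:6][NH3+:5].CC(C)(C)OC[CH:4]=[O:7]`

Two bonds have to be made, H5-O7 and H6-C4, and two have to be broken, H5-N5 and B6-H6: H5 moves from N5 to O7, and H6 moves from B6 to C4. In the same step C4-O7 drops to a single bond.

The hydrogen source is ammonia borane, `[BH3-][NH3+]`, labelled `[BH3-:6][NH3+:5]`. It is a small molecule with two heavy atoms: B6 and N5 are joined to each other, and each carries three hydrogens. Boron is drawn with a formal negative charge and nitrogen with a formal positive charge. H6 is one of the three on boron, and H5 is one of the three on nitrogen.

The other molecule is tert-butoxyacetaldehyde, `CC(C)(C)OCC=O`, labelled `CC(C)(C)OC[CH:4]=[O:7]`. Its reacting end is the aldehyde group: C4 is double-bonded to O7 and carries one hydrogen of its own. Next to C4 stands a methylene group, and that methylene is tied through an ether oxygen to a tert-butyl group, a central carbon with three methyl groups. The molecule has no ring.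

The aldehyde ends up as the alcohol `CC(C)(C)OCCO`, labelled `CC(C)(C)OC[CH2:4][OH:7]`. C4 now carries two hydrogens, its own and the former H6, and O7 is a hydroxyl group with the former H5 on it. The methylene group stays on C4, and the ether oxygen and the tert-butyl group stay on that methylene, just as drawn in the aldehyde. The ammonia borane ends up as aminoborane, `BN`, labelled `[BH2:6][NH2:5]`: B6 and N5 stay joined, each carries two hydrogens, and the formal charges are gone from the drawing.

For this reaction's class there is a card, counted over 43 reactions that we computed ourselves; as drawn, each is a transfer of two hydrogens from an amine borane to a carbonyl group, and each has a path that joins its two ends; all of them pair ammonia borane or an amine borane with an aliphatic aldehyde. At ωB97M-V/def2-TZVP//B3LYP-D3(BJ)/def2-SVP in the gas phase, all energies are electronic; a barrier counts from the separated molecules. From 0.8 kcal/mol to 5.4 kcal/mol run the middle eight tenths of the card's barriers; the median of all is 2.9 kcal/mol. With each member left out in turn, the median of the others misses its barrier by 1.8 kcal/mol on the mean and comes within two kcal/mol for 65% of them. For this reaction the estimate, the median of the other members, is 3.2 kcal/mol. Its calculated barrier is 2.9 kcal/mol. Among the card's barriers this one lies inside the span that holds eight of ten. The estimate missed by 0.3 kcal/mol, too high; that is smaller than the card's mean error of 1.8 kcal/mol. At the saddle point, for H5-O7 eight of ten of the card's reactions have 1.33 Å to 1.41 Å, the card estimates 1.38 Å, and the calculation gives 1.37 Å; for H6-C4 eight of ten of the card's reactions have 1.36 Å to 1.42 Å, the card estimates 1.39 Å, and the calculation gives 1.42 Å; for H5-N5 eight of ten of the card's reactions have 1.13 Å to 1.16 Å, the card estimates 1.14 Å, and the calculation gives 1.14 Å; for B6-H6 eight of ten of the card's reactions have 1.35 Å to 1.38 Å, the card estimates 1.37 Å, and the calculation gives 1.35 Å. The saddle point is early, judged by how far the bond changes have come.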